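Six atoms make the ring at the saddle point of this step: `CO[c:9]1[cH:1][cH:5]o[cH:2]1.c1coc(C[CH:7]=[O:8])c1>>CO[C:9]1=[CH:1][C@@H:5]2O[C@H:2]1[O:8][C@@H:7]2Cc1ccco1`. The ring runs C5, C1, C9, C2, O8, C7, and the saddle point is endo.

As drawn, from left to right, this step is a hetero-Diels-Alder reaction of a diene with a heterodienophile.

I read the left side now. `CO[c:9]1[cH:1][cH:5]o[cH:2]1` is a five-membered ring with one oxygen, and C9 carries the methoxy group. C2 and C5 are the two carbons bonded to the ring oxygen. `[O:8]=[CH:7]Cc1ccco1` brings C7 and O8, the carbon and oxygen of its aldehyde group. Two bonds form: C5-C7 and C2-O8. C7-O8 drops to a single bond. C1-C9 rises to a double bond. C5-C1 and C9-C2 drop to single bonds. That gives `CO[C:9]1=[CH:1][C@@H:5]2O[C@H:2]1[O:8][C@@H:7]2Cc1ccco1`, where the old ring oxygen bridges C2 and C5.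

The bonds are settled, so I turn to energies. The saddle point and the minima on both sides were optimised at B3LYP-D3(BJ)/def2-SVP, in the gas phase. Every other level is a single point on those geometries. What does each of those levels do to the barrier? How high is the barrier at each one? From here on I work with the setting, unless another is named: electronic energy, B3LYP-D3(BJ)/def2-SVP, the gas phase, with a barrier measured from the separated molecules.

I take the shifts one at a time. Going from B3LYP-D3(BJ)/def2-SVP to B3LYP/6-31G(d)//B3LYP-D3(BJ)/def2-SVP, in electronic energy in the gas phase, raises the barrier, counted from the separated molecules, by 5.6 kcal/mol. Now I keep the functional of that level and change its basis set. Going from B3LYP-D3(BJ)/def2-SVP to B3LYP/def2-SVP//B3LYP-D3(BJ)/def2-SVP, in electronic energy in the gas phase, raises the barrier, counted from the separated molecules, by 7.6 kcal/mol. One level remains. Going from B3LYP-D3(BJ)/def2-SVP to B3LYP-D3(BJ)/def2-TZVP//B3LYP-D3(BJ)/def2-SVP, in electronic energy in the gas phase, raises the barrier, counted from the separated molecules, by 3.0 kcal/mol.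

Now the barriers themselves, in the same order. With the saddle point and the minima on both sides kept as optimised at B3LYP-D3(BJ)/def2-SVP, the barrier in electronic energy above the separated molecules in the gas phase comes to 20.3 kcal/mol at B3LYP-D3(BJ)/def2-SVP, 25.9 kcal/mol at B3LYP/6-31G(d), 27.9 kcal/mol at B3LYP/def2-SVP and 23.3 kcal/mol at B3LYP-D3(BJ)/def2-TZVP.

What about the two ends of the path? I start at the geometry's own level, and the step carries a reaction energy that comes to -1.5 kcal/mol between the separate, relaxed molecules of the two sides, in electronic energy at B3LYP-D3(BJ)/def2-SVP in the gas phase. Next comes a reaction energy that comes to 2.9 kcal/mol between the separate, relaxed molecules of the two sides, in electronic energy at B3LYP/6-31G(d)//B3LYP-D3(BJ)/def2-SVP in the gas phase. Then I write down a reaction energy that comes to 5.7 kcal/mol between the separate, relaxed molecules of the two sides, in electronic energy at B3LYP/def2-SVP//B3LYP-D3(BJ)/def2-SVP in the gas phase. The list closes with a reaction energy that comes to 2.2 kcal/mol between the separate, relaxed molecules of the two sides, in electronic energy at B3LYP-D3(BJ)/def2-TZVP//B3LYP-D3(BJ)/def2-SVP in the gas phase. Outside that comparison, ωB97M-V/def2-TZVP, which benchmarks usually find more accurate, gives this step a barrier of 21.9 kcal/mol and a reaction energy of -6.4 kcal/mol on the same geometries. In electronic energy the step is therefore downhill, not uphill.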